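Let us start with what stands on the board. The reactant `O=C1CC=C[CH2:5][NH:9]1` is a six-membered ring. C5 is a methylene carbon with two hydrogens, H5a and H5b. On one side C5 is bonded to N9, which carries a hydrogen of its own and is bonded in turn to the carbonyl carbon. On the other side C5 is bonded to a carbon of the ring's carbon-carbon double bond. Beyond that double bond comes a second methylene group, which leads back to the carbonyl carbon.

Now the products, `[H][H]` and `O=C1CC=C[C-:5]=[NH+:9]1`. Both hydrogens leave the same carbon: C5-H5b breaks, C5-H5a breaks, and H5b-H5a forms. What stays is a ring in which C5 has no hydrogen at all and is drawn with a negative formal charge, while N9 is drawn with a positive one. C5-N9, single in the reactant, rises to a double bond in the drawing. At the saddle point C5, H5a and H5b form a three-membered ring of reacting atoms, and C5-N9 lies outside that ring.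

We have a saddle point and the minima on both sides of it, all optimised at B3LYP-D3(BJ)/def2-SVP; every other level is a single point on those geometries. What do we want to know? How high is the barrier at the level of the geometries? What does each of the other levels make of it? And by how much does each differ from the geometries' own?

Before any energy goes on the board we fix our convention: energies are given in electronic energy at B3LYP-D3(BJ)/def2-SVP in the gas phase, unless something else is named, and a barrier is counted from the minimum at the reactant end of the path.

With that written down we come to the climb out of the reactant minimum, and here on the geometries optimised at B3LYP-D3(BJ)/def2-SVP, the saddle point's and those of the minima on both sides, the barrier in electronic energy above the minimum at the reactant end of the path in the gas phase comes to 80.3 kcal/mol at B3LYP-D3(BJ)/def2-SVP, 81.0 kcal/mol at B3LYP/def2-SVP, 89.5 kcal/mol at M06-2X/def2-TZVP and 87.5 kcal/mol at ωB97M-V/def2-TZVP.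

The reaction energies get a corner of the board to themselves. The geometries' own level yields a reaction energy in electronic energy between the minima at the two ends of the path at B3LYP-D3(BJ)/def2-SVP in the gas phase that comes to 71.0 kcal/mol. Beside it we write a reaction energy in electronic energy between the minima at the two ends of the path at B3LYP/def2-SVP//B3LYP-D3(BJ)/def2-SVP in the gas phase that comes to 70.4 kcal/mol. Then we have a reaction energy in electronic energy between the minima at the two ends of the path at M06-2X/def2-TZVP//B3LYP-D3(BJ)/def2-SVP in the gas phase that comes to 72.1 kcal/mol. The fourth entry is a reaction energy in electronic energy between the minima at the two ends of the path at ωB97M-V/def2-TZVP//B3LYP-D3(BJ)/def2-SVP in the gas phase that comes to 70.5 kcal/mol.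

Now the shifts of the barrier, each level set against that of the geometries, in the same order. To begin, in electronic energy in the gas phase, the change from B3LYP-D3(BJ)/def2-SVP to B3LYP/def2-SVP//B3LYP-D3(BJ)/def2-SVP moves the barrier, counted from the minimum at the reactant end of the path, by 0.6 kcal/mol, which counts as about the same. Next, in electronic energy in the gas phase, the change from B3LYP-D3(BJ)/def2-SVP to M06-2X/def2-TZVP//B3LYP-D3(BJ)/def2-SVP raises the barrier, counted from the minimum at the reactant end of the path, by 9.1 kcal/mol. And for the remaining level, in electronic energy in the gas phase, the change from B3LYP-D3(BJ)/def2-SVP to ωB97M-V/def2-TZVP//B3LYP-D3(BJ)/def2-SVP raises the barrier, counted from the minimum at the reactant end of the path, by 7.1 kcal/mol.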